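What has to happen in `C[CH:2]=[CH2:6].C[CH2:7][NH:8]N>>C/[CH:7]=[N:8]\N.C[CH2:2][CH3:6]`, and how far apart do two kinds of calculation put its barrier?

C2-H7 and C6-H8 form, and H7-C7 and H8-N8 break. The steps classed with this one are steps that start from two molecules, taken from a public data set and computed anew; they share one pattern of bonds with it: two carbon-hydrogen bonds form, a carbon-hydrogen bond breaks, a hydrogen-nitrogen bond breaks, a carbon-nitrogen single bond becomes a double bond and a carbon-carbon double bond becomes a single bond. The sorting looks at the changing bonds and at which of them share an atom, at nothing beyond in the molecules; the members hold up to 10 non-hydrogen atoms.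

One molecule is propene: C2 bears a methyl group and one hydrogen, and C6 is the methylene end of the double bond C2-C6. The other molecule is ethylhydrazine: C7 bears a methyl group, H7 and a second hydrogen, and it is joined to N8, which bears H8 and an amino group. H7 passes from C7 to C2, and H8 passes from N8 to C6, in the same step. At the saddle point the reacting atoms H7, C2, C6, H8, N8 and C7 form a ring of six atoms. C7-N8 rises to a double bond and C2-C6 drops to a single bond. One product is propane, where C2 now bears the former H7 and C6 now bears the former H8. The other is the hydrazone of acetaldehyde: N8 now bears the amino group and no hydrogen, C7 now bears a methyl group and one hydrogen, and the drawing places the methyl group and the amino group on the same side of the new double bond.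

Counted from the separated molecules: electronic energies, gas phase, geometries from B3LYP-D3(BJ)/def2-SVP throughout. At B3LYP-D3(BJ)/def2-SVP this step's barrier is 34.1 kcal/mol, at ωB97M-V/def2-TZVP 44.5 kcal/mol: a move by +10.4 kcal/mol. Among the 62 steps of its class computed alike the median move is +10.6 kcal/mol; between +9.3 kcal/mol and +12.2 kcal/mol lie eight of ten: this step lies inside that span. The barrier at B3LYP-D3(BJ)/def2-SVP with the class's median added came within 1.6 kcal/mol of the barrier at ωB97M-V/def2-TZVP in eight of ten or more of these steps: allow for as much on a next step of the class. On this step itself the barrier at B3LYP-D3(BJ)/def2-SVP lies 10.4 kcal/mol from the one at ωB97M-V/def2-TZVP; the median added brings it to 44.7 kcal/mol, 0.2 kcal/mol away: within the allowance. This step is one of the 62 steps counted.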